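`O=[C:9]=[C:3](F)F.COC(C)(C)[C:6]#[CH:1]`

Question: which bonds change when this ketene and this alkyne combine, and how high is the barrier of the step? Two fluorines sit on C3 of the ketene `O=[C:9]=[C:3](F)F`, and C9, its neighbour, carries the oxygen through a double bond. In the alkyne `COC(C)(C)[C:6]#[CH:1]`, C1 carries a hydrogen, and C6 carries a carbon that holds two methyl groups and a methoxy group. These two molecules give `COC(C)(C)[C:6]1=[CH:1][C:3](F)(F)[C:9]1=O`. The step drawn here, read from left to right, is a [2+2] cycloaddition of a ketene with an alkyne to a cyclobutenone.

Two bonds form between the molecules. C3-C1 forms between the carbon with the two fluorines and the alkyne carbon with the hydrogen. C9-C6 forms between the carbon with the oxygen and the alkyne carbon with the substituted side chain. C3-C9 drops to a single bond. C6-C1, a triple bond in the alkyne, is a double bond in the product. The new ring has four carbons: C9 is now a ring ketone carbon, C3 is a ring carbon with two fluorines, and C1 and C6 are the two alkene carbons of the ring.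

Electronic energies in the gas phase, barriers from the separated molecules; both levels on geometries from B3LYP-D3(BJ)/def2-SVP. At B3LYP/def2-SVP this step's barrier is 8.7 kcal/mol, at B3LYP-D3(BJ)/def2-SVP 2.2 kcal/mol: a move by -6.5 kcal/mol. For that change the class's median is -6.8 kcal/mol over 102 steps computed alike; eight of ten lie between -9.3 kcal/mol and -4.7 kcal/mol; this step lies inside that span. What carries over to a next step computed alike is the barrier at B3LYP/def2-SVP plus the class's median, with an allowance of 2.5 kcal/mol, as an estimate of the barrier at B3LYP-D3(BJ)/def2-SVP: eight of ten or more of the steps counted came within the allowance. With no median added, this step's two barriers, 8.7 kcal/mol and 2.2 kcal/mol, are 6.5 kcal/mol apart; the sum with the median is 1.9 kcal/mol, 0.3 kcal/mol the distance left: within the allowance. This step is not among the 102 steps counted.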